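The bonds to be made and broken can be read from the reaction as drawn, `C/[N+:3]([CH2-:1])=[CH:5]/[C:8](C)=O.C[C:9]#[C:6]CC#N>>C[N:3]1[CH2:1][C:9](C)=[C:6](CC#N)[C@@H:5]1[C:8](C)=O`: C5-C6 and C1-C9 form. The step drawn here, read from left to right, is a 1,3-dipolar cycloaddition of an azomethine ylide to an alkyne. The ylide is neutral overall but carries separated formal charges: N3, which bears a methyl group, has the positive charge, and the methylene end C1 has the negative one. A drawn double bond joins N3 to C5, a carbon with one hydrogen and an acetyl group, whose carbonyl carbon is C8. The alkyne is a nitrile as well: its triple bond joins C9, which carries a methyl group, to C6, which carries a cyanomethyl group. The product is one molecule with no formal charges, and the two new bonds close its five-membered ring of N3, C1, C9, C6 and C5. C5-C6 joins the acetyl-bearing carbon to the cyanomethyl-bearing one, and C1-C9 joins the methylene end to the methyl-bearing carbon. No pair of atoms bonded in the reactants is parted in the product. What is lost is bond multiplicity: C6-C9 is a triple bond in the alkyne and a double bond in the ring, and N3 and C5 share a double bond in the ylide and a single bond in the ring. C5 is the stereocentre of the product, drawn in one configuration. Both reaction energies are differences between the separate, relaxed molecules of the two sides, product side less reactant side; the class is one in which two molecules become one; energies, geometries and harmonic frequencies alike come from B3LYP-D3(BJ)/def2-SVP, gas phase. The electronic reaction energy of this step, -69.9 kcal/mol, becomes -66.2 kcal/mol with zero-point energy: the correction amounts to +3.7 kcal/mol. The correction is a change in zero-point energy, the energy that every vibration keeps even at absolute zero: one molecule made from two has more vibrations than the two had together. Across all classes, over 22,029 computed steps in which two molecules become one (none larger than 28 non-hydrogen atoms), +4.5 kcal/mol is the median correction, and from +3.4 kcal/mol to +5.6 kcal/mol lie four in five; so a step of no known class is estimated by its electronic reaction energy plus 4.5 kcal/mol, with 1.1 kcal/mol as the margin. That count is mostly of cycloadditions, though, and a whole class of any kind can lie outside its margin. In this one class 482 steps are counted: median correction +4.8 kcal/mol, four fifths of them between +4.2 kcal/mol and +5.8 kcal/mol; the step told here stands under that range. To estimate the reaction energy with zero-point energy of a further step of this class, add 4.8 kcal/mol to its electronic reaction energy and allow 1.0 kcal/mol, that range's farthest reach from its median; both margins are on the correction between the two kinds of energy, neither on the level's own error. On this step, by the count of molecules alone, -69.9 kcal/mol plus 4.5 kcal/mol gives -65.4 kcal/mol, 0.8 kcal/mol from the computed -66.2 kcal/mol: inside the count's margin of 1.1 kcal/mol. By the class's rule the estimate is -69.9 kcal/mol plus 4.8 kcal/mol, or -65.1 kcal/mol: a gap of 1.1 kcal/mol to the computed -66.2 kcal/mol, outside that rule's margin of 1.0 kcal/mol; of the two the rule by the count of molecules lands nearer.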